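`C/[CH:3]=[N+:4](/C)[O-:8].NC(=O)[CH:5]=[CH2:6]`

Start with the bonds. C3-C6 forms. O8-C5 forms. Those are the two new bonds, and nothing breaks outright. C3-N4 drops to a single bond, and C6-C5 drops to a single bond as well. I leave the bond between nitrogen and oxygen alone; it is drawn single on both sides.

Now the molecules. One is `C/[CH:3]=[N+:4](/C)[O-:8]`: C3 is doubly bonded to the positively charged N4, and N4 carries the negatively charged O8. Three atoms in a row, C3, N4, O8. The other is `NC(=O)[CH:5]=[CH2:6]`: C5 bears the amide group, C6 is the methylene end. The carbon end of the three-atom unit meets C6. The oxygen end meets C5. I write the product down: `C[C@H:3]1[N:4](C)[O:8][C@H:5](C(N)=O)[CH2:6]1`. The amide group ends up on the carbon next to the ring oxygen.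

What about the saddle point? The reacting atoms C3, N4, O8, C5 and C6 form a ring of five atoms there, and the saddle's shape is endo, with the amide carbonyl group s-cis to the reacting C6-C5 double bond.

I note the setup. The saddle point and the minima on both sides were optimised at B3LYP-D3(BJ)/def2-SVP in the gas phase. Every other level is a single point on those geometries.

My questions, then. How high is the barrier at each level? What reaction energy comes with each? By how much does each barrier differ from that of the geometry's own level?

One convention before any energy: unless something else is named, an energy here is an electronic energy at B3LYP-D3(BJ)/def2-SVP in the gas phase, and a barrier is counted from the separated molecules.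

Barriers come next, one level after another. For this cycloaddition, the barrier in electronic energy above the separated molecules in the gas phase, always with the saddle point and the minima on both sides as optimised at B3LYP-D3(BJ)/def2-SVP, comes to 2.6 kcal/mol at B3LYP-D3(BJ)/def2-SVP, 10.3 kcal/mol at B3LYP/6-31G(d), 8.1 kcal/mol at M06-2X/6-311+G(d,p) and 9.1 kcal/mol at ωB97X-D/6-311+G(d,p).

Now the reaction energies, same order of levels. At the geometry's own level the calculation finds a reaction energy of -31.7 kcal/mol in electronic energy between the separate, relaxed molecules of the two sides at B3LYP-D3(BJ)/def2-SVP in the gas phase. The next single point yields a reaction energy of -26.3 kcal/mol in electronic energy between the separate, relaxed molecules of the two sides at B3LYP/6-31G(d)//B3LYP-D3(BJ)/def2-SVP in the gas phase. Then comes a reaction energy of -35.1 kcal/mol in electronic energy between the separate, relaxed molecules of the two sides at M06-2X/6-311+G(d,p)//B3LYP-D3(BJ)/def2-SVP in the gas phase. The fourth level has a reaction energy of -32.6 kcal/mol in electronic energy between the separate, relaxed molecules of the two sides at ωB97X-D/6-311+G(d,p)//B3LYP-D3(BJ)/def2-SVP in the gas phase.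

Now the shifts against the geometry's own level. In electronic energy in the gas phase, the change from B3LYP-D3(BJ)/def2-SVP to B3LYP/6-31G(d)//B3LYP-D3(BJ)/def2-SVP raises the barrier, counted from the separated molecules, by 7.8 kcal/mol. In electronic energy in the gas phase, the change from B3LYP-D3(BJ)/def2-SVP to M06-2X/6-311+G(d,p)//B3LYP-D3(BJ)/def2-SVP raises the barrier, counted from the separated molecules, by 5.5 kcal/mol. In electronic energy in the gas phase, the change from B3LYP-D3(BJ)/def2-SVP to ωB97X-D/6-311+G(d,p)//B3LYP-D3(BJ)/def2-SVP raises the barrier, counted from the separated molecules, by 6.5 kcal/mol.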